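In the reaction as drawn, `O=c1o[cH:6][cH:9][cH:7][cH:8]1.COC(=O)[C:1](Br)=[CH2:3]>>COC(=O)[C@:1]1(Br)[C@H:6]2OC(=O)[C@H:8]([CH:7]=[CH:9]2)[CH2:3]1`, C8 of the pyrone stands next to the ring carbonyl carbon and C6 stands next to the ring oxygen, while C1 of the alkene carries a bromine atom and a methyl ester group, and C3 is its methylene end. As drawn, from left to right, this step is a Diels-Alder reaction of a 2-pyrone with an alkene.

The left side holds two molecules. The first is a six-membered unsaturated lactone. Written with localised double bonds, its carbon chain has C6-C9 and C7-C8 as double bonds, with C9-C7 as the single bond between them. The second is the methyl ester of a bromoacrylic acid, with C3-C1 as its double bond. The right side holds one molecule, a bridged bicyclic lactone. Two bonds form, C8-C3 and C6-C1, and no bond breaks. C3-C1 drops to a single bond. C9-C6 and C8-C7 each drop to a single bond, and C7-C9 rises to a double bond. C6 and C8 are the bridgeheads of the product, linked by three bridges of two atoms each: the ring oxygen with the carbonyl carbon, C9 with C7, and C1 with C3. C1, C6 and C8 are drawn as stereocentres.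

In this class two molecules become one; geometries, harmonic frequencies and energies are all computed at B3LYP-D3(BJ)/def2-SVP in the gas phase; each reaction energy is the difference between the separate, relaxed molecules of the two sides: what the product side has, less what the reactant side has; free energies are for ideal gases at 298.15 K, each species at 1 atm. The electronic reaction energy of this step, -26.3 kcal/mol, becomes -7.8 kcal/mol in free energy: the correction amounts to +18.5 kcal/mol. +15.2 kcal/mol is the entropy term by itself: two freely moving molecules have become one, which trades translation and rotation for vibration; zero-point energy and thermal enthalpy make up the other +3.3 kcal/mol of the correction. For the 22,021 computed steps of whatever class in which two molecules become one, the largest with 28 non-hydrogen atoms, the middle one of the corrections is +18.1 kcal/mol; four in five stay between +16.1 kcal/mol and +19.7 kcal/mol; where no class is known, add 18.1 kcal/mol to the electronic reaction energy and keep a margin of 2.0 kcal/mol. The margin is too narrow for some kinds of joining, though, whose correction is only about 15 kcal/mol. In this class by itself 317 steps are counted: a median correction of +18.8 kcal/mol, with four in five from +18.1 kcal/mol to +19.5 kcal/mol; the step told here stands inside that range. With the class known, add 18.8 kcal/mol to a further step's electronic reaction energy to get the one in free energy, with a margin of 0.7 kcal/mol, that range's farthest reach from its median; such a margin covers the correction alone and says nothing of how accurate either reaction energy is. For this step the count of molecules alone leads to -8.2 kcal/mol, the calculation to -7.8 kcal/mol: a gap of 0.4 kcal/mol, inside the count's margin of 2.0 kcal/mol. By the class's median, -26.3 kcal/mol plus 18.8 kcal/mol, the estimate for this step is -7.5 kcal/mol: a gap of 0.3 kcal/mol to the computed -7.8 kcal/mol, inside the class's margin of 0.7 kcal/mol; of the two the class's rule lands nearer.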